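Notes to self, this step: `C=CC[N+:3](=[CH2:9])[O-:8].COC(OC)[CH:1]=[CH2:5]>>C=CC[N:3]1[CH2:9][CH2:5][C@H:1](C(OC)OC)[O:8]1`. The forecaster pictured an alkene with two unlike ends, the substituted C1 and the bare methylene C5. As drawn, from left to right, this step is a 1,3-dipolar cycloaddition of a nitrone to an alkene. Partner A is `C=CC[N+:3](=[CH2:9])[O-:8]`, which bears N3, O8 and C9, and partner B is `[CH2:5]=[CH:1]C(OC)OC`, which bears C1 and C5. C1 carries the dimethoxymethyl group and N3 carries the allyl group. C9-C5 and O8-C1 are the two new bonds, and N3, C9, C5, C1 and O8 make up the ring of five atoms in the product. C9-N3 and C5-C1 each drop to a single bond.

The forecaster mistook C9 for the more nucleophilic end of the dipole, which in a nitrone is the oxygen, and also reasoned that C9 was the most open end. It reasoned that C5 was the most accessible end of the alkene. The forecaster expected the C9-C5 bond to run ahead of O8-C1, since O8-C1 had to form at the substituted carbon. It expected the carbon-oxygen distance to be noticeably longer than the carbon-carbon distance at the transition state. On the barrier, the forecaster judged the dimethoxymethyl group to be only mildly withdrawing through induction. It reasoned that this group could not conjugate with the alkene, and it expected little electronic acceleration. The forecaster assumed that the complex of the two partners would already have paid part of the entropic cost of bringing them together, but it reasoned that the loss of low-frequency modes would still count in free energy. From these points the forecaster inferred a figure for the free-energy barrier counted from that complex. Both forming bonds should still be long at the transition state, and the forecaster concluded that this point would lie early on the path.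

Now the calculation, geometry first. The path runs in one stage. This is the exo path, and its reacting atoms form a ring of five atoms. The saddle point has C9-C5 measuring 2.15 Å at the transition state. The forecast of 2.20 Å for C9-C5 proved 0.05 Å too long, which counts as a hit. The optimised structure also has O8-C1 measuring 2.19 Å. The forecast of 2.42 Å for O8-C1 proved 0.23 Å too long. For comparison, the finished ring has C9-C5 measuring 1.54 Å at the product end of the path and O8-C1 measuring 1.45 Å.

Next, the electrons. By bond order is meant the Wiberg bond order in the IAO basis, by charge the IAO charge, at B3LYP-D3(BJ)/def2-SVP. The new links show a bond order of 0.40 for C9-C5 at the transition state and a bond order of 0.31 for O8-C1. Elsewhere in the ring the structure has a bond order of 1.36 for C9-N3, a bond order of 1.55 for C5-C1 and a bond order of 1.23 for N3-O8. How far along is that? C9-C5 has covered 41% of the way to its product bond order, and O8-C1 has covered 33% of the way to its product bond order. The two forming bonds have made 37% of their change in bond order on average, and the calculation has a synchronicity of 0.89 at the transition state. The blind forecast that the transition state would be early holds: this is an early transition state.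

Energies come last. What follows is free energy (low modes after Grimme, 1 atm) at ωB97M-V/def2-TZVP on geometries from B3LYP-D3(BJ)/def2-SVP in the gas phase, with each barrier counted from the complex of the two partners, wherever nothing else is named. What does reaching this geometry cost each partner? The electronic distortion energy of partner B at B3LYP-D3(BJ)/def2-SVP in the gas phase, 6.9 kcal/mol, is smaller than that of partner A, 13.8 kcal/mol. Against those costs stands an electronic interaction energy of -16.5 kcal/mol between the two distorted partners at the transition state at B3LYP-D3(BJ)/def2-SVP in the gas phase. Across the whole step the calculation has a -26.5 kcal/mol reaction energy between the minima at the two ends of the path, in free energy (low modes after Grimme, 1 atm) at ωB97M-V/def2-TZVP//B3LYP-D3(BJ)/def2-SVP in the gas phase. Counted from the separated molecules, there is a barrier that comes to 4.1 kcal/mol above the separated molecules, in electronic energy at B3LYP-D3(BJ)/def2-SVP in the gas phase. From the complex, the climb comes out as a barrier that comes to 17.4 kcal/mol above the complex of the two partners, in free energy (low modes after Grimme, 1 atm) at ωB97M-V/def2-TZVP//B3LYP-D3(BJ)/def2-SVP in the gas phase. The blind forecast of 20.0 kcal/mol for the barrier in free energy (low modes after Grimme, 1 atm) above the complex of the two partners at ωB97M-V/def2-TZVP//B3LYP-D3(BJ)/def2-SVP in the gas phase proved 2.6 kcal/mol too high.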